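Groups on the reacting atoms come straight from the drawing: `FC(F)(F)[C:1]([O:7][CH2:6][CH:5]=[CH2:8])=[S:9]>>FC(F)(F)[C:1](=[O:7])[S:9][CH2:8][CH:5]=[CH2:6]`. As drawn, from left to right, this step is a [3,3] rearrangement of an O-allylic thiono compound to the S-allylic thiolo compound, drawn as one step. The left side is the allyl ester of trifluorothioacetic acid with the chain on oxygen; the right side is its isomer with the chain on sulfur. C1 bears the trifluoromethyl group and sits between O7 and S9, on the left with a single bond to O7 and a double bond to S9. O7 carries the chain at the methylene carbon C6. C6 is joined to C5, which bears one hydrogen, and C5 has a double bond to the terminal methylene carbon C8. Neither methylene carbon carries a substituent. S9-C8 forms and O7-C6 breaks. C1-O7 rises to a double bond and S9-C1 drops to a single bond. C6-C5 rises to a double bond and C5-C8 drops to a single bond. At the saddle point the reacting atoms form a ring of six atoms, in a boat shape. Every barrier here is an electronic energy at B3LYP-D3(BJ)/def2-SVP; every structure stays as optimised in the gas phase; a solvent model changes the energy alone; every barrier is taken from the reactant at its lowest located minimum. This step's barrier is 24.9 kcal/mol in the gas phase and 23.6 kcal/mol in a conductor-like polarizable continuum model of toluene; the shift with the change of medium is -1.3 kcal/mol. With 367 steps of this class counted, this change of medium moves the barrier by -0.9 kcal/mol in the median; -1.3 kcal/mol to -0.3 kcal/mol covers eight of ten steps; this step is one of the counted; it lies at the lower edge of that span. With a further step of the class in view, take 0.9 kcal/mol off its barrier in the gas phase to estimate the one in the conductor-like model of toluene, the margin being 0.6 kcal/mol (so far does the span reach from its median); the margin speaks of the shift alone and leaves open whether the continuum model is right; at 0.6 kcal/mol the margin is over half of the median's 0.9 kcal/mol: the rule says which way the barrier shifts rather than how far. With this step's own numbers the rule reads 24.9 kcal/mol less 0.9 kcal/mol, or 24.0 kcal/mol; in the conductor-like model of toluene the calculation finds 23.6 kcal/mol, a distance of 0.4 kcal/mol, inside the margin; without the 0.9 kcal/mol of the rule the gap is 1.3 kcal/mol.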